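`COC(=O)[N-:8]/[N+:7](C)=[N:4]/C.CC[C:9]#[CH:1]`

What actually happens to the bonds when this azimine meets the alkyne, and how high is the climb?

Two bonds have to be made, N4-C1 and N8-C9, and here is the reaction as drawn: `COC(=O)[N-:8]/[N+:7](C)=[N:4]/C.CC[C:9]#[CH:1]>>CC[C:9]1=[CH:1][N:4](C)[N:7](C)[N:8]1C(=O)OC`. As drawn, from left to right, this step is a 1,3-dipolar cycloaddition of an azimine to an alkyne.

Read the left side atom by atom. The azimine is a chain of three nitrogens, N4, N7 and N8. N8 bears the formal negative charge and the ester group. N7 bears the formal positive charge and a methyl group. N4 bears a methyl group of its own and is joined to N7 by a double bond. In the alkyne, C1 is the end carbon with its hydrogen, and C9 carries the ethyl group. So each end of the nitrogen chain is paired with one carbon of the triple bond: N4 with C1, N8 with C9.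

On the right side, N4, N7, N8, C9 and C1 make a five-membered ring. N4-N7 drops to a single bond. C1-C9, a triple bond on the left, is a double bond on the right. The formal charges on N7 and N8 are gone, and the product is drawn as a neutral molecule. As drawn, no atom loses a neighbour, so nothing has to be broken outright.

Two things stay open from the structures alone: where the transition state lies on the path, and how high it stands. For all the numbers that come, energies are given in electronic energy at B3LYP-D3(BJ)/def2-SVP in the gas phase, unless something else is named, and a barrier is counted from the complex of the two partners. Likewise, the bond orders are of Wiberg's kind, in the IAO basis.

Where does the transition state lie? The transition state comes at 40% of the stretch of the path in which the bonds change. Keep your eye on N4 and C1, and on N8 and C9, at that place. At 40% of the stretch of the path in which the bonds change the electronic energy at B3LYP-D3(BJ)/def2-SVP in the gas phase is 15.4 kcal/mol above the complex of the two partners, with N4-C1 at 2.10 Å (bond order 0.35), N8-C9 at 2.27 Å (0.26).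

And how high is the barrier? The calculation gives a barrier of 15.4 kcal/mol in electronic energy above the complex of the two partners at B3LYP-D3(BJ)/def2-SVP in the gas phase. Right beside it stands a barrier of 19.2 kcal/mol in electronic energy above the complex of the two partners at ωB97M-V/def2-TZVP//B3LYP-D3(BJ)/def2-SVP in the gas phase.

How far have the bond changes come at the transition state? Judged by how far the bond changes have come at the transition state, 29% on average (under 40% early, over 60% late), the transition state is early; the per cent of the stretch says where it lies on the way, which is another measure. As for the course of the step, along the path the bonds change in one stage.

Then turn to the same pairs of atoms, N4 and C1, N8 and C9, on the other side of the barrier. At 76% of the stretch of the path in which the bonds change the electronic energy at B3LYP-D3(BJ)/def2-SVP in the gas phase is 8.9 kcal/mol below the complex of the two partners, with N4-C1 at 1.62 Å (bond order 0.91), N8-C9 at 1.87 Å (0.70). At 76% of that stretch the path is not yet at its end: the energy there lies 38.9 kcal/mol above the minimum at the product end of the path. The step has a -47.8 kcal/mol reaction energy in electronic energy between the minima at the two ends of the path at B3LYP-D3(BJ)/def2-SVP in the gas phase.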